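I begin with what the forecaster could see. It could see the structures, the bonds that change, the level and the medium. It could see no number from the calculation. I start from the same place.

The step is `CS[C@H]1C[C@@H:7]2[N:1]=[N:3][C@H:4]1[CH:6]=[N:9]2>>CS[C@H]1C[CH:7]=[N:9][CH:6]=[CH:4]1.[N:3]#[N:1]`.

The step drawn here, read from left to right, is a retro-Diels-Alder loss of dinitrogen from the bicyclic adduct of an azine and an alkene.

I read the left side. C4 and C7 are bridgeheads, and three two-atom bridges link them. One bridge is N3 and N1, joined by a double bond. One is C6 and N9, also joined by a double bond. The third is a pair of saturated carbons. The carbon next to C4 carries the methylthio group, and the methylene carbon sits next to C7.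

Now the right side. C4-N3 breaks and N1-C7 breaks. The nitrogen bridge leaves as `[N:3]#[N:1]`, and N3-N1 rises to a triple bond. What stays behind is `CS[C@@H]1[CH:4]=[CH:6][N:9]=[CH:7]C1`, a six-membered ring. In that ring C4-C6 rises to a double bond, C7-N9 rises to a double bond, and N9-C6 drops to a single bond.

The forecaster reasoned that dinitrogen would leave as an exceptionally stable fragment. The ring should gain conjugation as well. The forecaster concluded that the step would be strongly exothermic, and that this driving force would hold the barrier down.

The forecaster expected the two breaking bonds to differ. C4 should draw stabilisation from the neighbouring carbon-nitrogen double bond and from the sulfur lone pairs one atom away. C7 should get some help from N9, but that help should be weaker. The forecaster concluded that C4-N3 would be the longer of the two at the transition state, and that both would stretch into the usual range of breaking carbon-nitrogen bonds.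

The forecaster then thought about position along the path. It expected the driving force to keep the saddle point from coming late. It reasoned that the two bonds would have to stretch substantially before the nitrogen-nitrogen bond could shorten. It concluded that the transition state would be central.

Now I go to the calculation, and I take energies first. Energies are given in electronic energy at ωB97M-V/def2-TZVP//B3LYP-D3(BJ)/def2-SVP in the gas phase, unless something else is named, and a barrier is counted from the minimum at the reactant end of the path. Across the whole step I have a reaction energy of -37.5 kcal/mol in electronic energy between the minima at the two ends of the path at ωB97M-V/def2-TZVP//B3LYP-D3(BJ)/def2-SVP in the gas phase.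

Next comes the height of the pass. With the saddle point and the minima on both sides kept as optimised at B3LYP-D3(BJ)/def2-SVP, the barrier in electronic energy above the minimum at the reactant end of the path in the gas phase comes to 6.5 kcal/mol at B3LYP-D3(BJ)/def2-SVP, 5.3 kcal/mol at B3LYP-D3(BJ)/def2-TZVP, 8.8 kcal/mol at M06-2X/6-311+G(d,p), 10.0 kcal/mol at PBE0-D3(BJ)/def2-SVP and 9.9 kcal/mol at ωB97M-V/def2-TZVP. The blind forecast of 27.0 kcal/mol for the barrier in electronic energy above the minimum at the reactant end of the path at ωB97M-V/def2-TZVP//B3LYP-D3(BJ)/def2-SVP in the gas phase lies 17.1 kcal/mol over the calculated value.

I move to the geometry, one bond at a time. The optimised reactant has C4-N3 at 1.52 Å at the reactant end of the path. The saddle point has C4-N3 at 1.86 Å at the transition state. The forecast of 2.22 Å for C4-N3 is 0.36 Å longer than the calculated value.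

The other breaking bond is next. The optimised reactant has N1-C7 at 1.51 Å at the reactant end of the path. The saddle point has N1-C7 at 1.77 Å at the transition state. The forecast of 2.08 Å for N1-C7 is 0.31 Å longer than the calculated value.

Lengths are done, so I turn to bonding. The charges are IAO charges and the bond orders are of Wiberg's kind, in the IAO basis, at B3LYP-D3(BJ)/def2-SVP. The saddle point carries a bond order of 0.56 for C4-N3 at the transition state and a bond order of 0.61 for N1-C7. The departing nitrogen pair has a bond order of 2.33 for N3-N1. The ring has a bond order of 1.24 for C4-C6, a bond order of 1.26 for C7-N9 and a bond order of 1.58 for N9-C6.

Along the path the bonds change in one stage.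

How far along is the saddle point? C4-N3 stands at 40% of its change in bond order at the transition state, and N1-C7 stands at 34% of its change in bond order. The two breaking bonds have made 37% of their change in bond order on average. The blind forecast that the transition state would be central does not hold: the saddle point is early.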